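`C[C@H]1[C@H]([N+](=O)[O-])[C@H:8]2[N:7]=[N:4][C@@H:1]1[CH:2]=[N:6]2>>C[C@H]1[C@H]([N+](=O)[O-])[CH:8]=[N:6][CH:2]=[CH:1]1.[N:4]#[N:7]`

`C[C@@H]1[C@@H](C=O)[C@@H:8]2[N:7]=[N:4][C@H:1]1[CH:2]=[N:6]2>>C[C@@H]1[C@@H](C=O)[CH:8]=[N:6][CH:2]=[CH:1]1.[N:4]#[N:7]`

The two reactions shown share their class: either one, taken from left to right as drawn, is a retro-Diels-Alder loss of dinitrogen from the bridged adduct of an azine and an alkene or allene.

The nitro member carries a nitro group where the formyl member carries a formyl group, and that is the one change between the two structures. The left-hand side of each reaction is a single bridged molecule with C1 and C8 as its bridgeheads. Three bridges of two atoms each join them: N4 and N7, linked by a double bond; C2 and N6, also linked by a double bond; and two saturated ring carbons, one of which carries the changed group. The right-hand side is two molecules: dinitrogen and a six-membered ring with one nitrogen in it. Both reactions break the same two bonds, C1-N4 and N7-C8. On the right-hand side, N4-N7 rises to a triple bond, C1-C2 and C8-N6 each rise to a double bond, and N6-C2 drops to a single bond. The changed group stands on the ring carbon bonded to C8, next to an atom whose bonds change, on both sides of each reaction. One ring carbon stands between that carbon and C1.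

For both members the reaction energy is taken between the separate, relaxed molecules of the two sides, right-hand side less left-hand side; reactants and products keep the structures optimised at B3LYP-D3(BJ)/def2-SVP, at whichever level their energy is computed; only the level changes; the reaction energies stay electronic and in the gas phase; lower means further towards the negative; at 1.0 kcal/mol or less apart, two reaction energies are too close to call.

The reaction energies at B3LYP-D3(BJ)/def2-SVP are -31.5 kcal/mol (the nitro member) and -29.3 kcal/mol (the formyl member): the nitro member is lower in reaction energy by 2.2 kcal/mol.

For the reaction energy at ωB97M-V/def2-TZVP the calculation returns -34.5 kcal/mol for the nitro member and -32.6 kcal/mol for the formyl member; the two differ by 1.9 kcal/mol, with the nitro member the lower.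

Run the formyl member's reaction forwards and the nitro member's backwards, on paper: the energy of that exchange is the formyl member's reaction energy less the nitro member's.

Putting ωB97M-V/def2-TZVP in place of B3LYP-D3(BJ)/def2-SVP shifts the nitro member's reaction energy by -3.0 kcal/mol and the formyl member's by -3.3 kcal/mol; with its sign, the difference is +2.2 kcal/mol before and +1.9 kcal/mol after the change, 0.3 kcal/mol apart.

For 416 counted pairs from 385 reactions of the class, the median shift of a reaction energy is 3.1 kcal/mol in size, the median change of a difference 0.2 kcal/mol; eight in ten differences change by 0.5 kcal/mol or less; of 191 pairs with a lower member at B3LYP-D3(BJ)/def2-SVP, that member is still the lower at ωB97M-V/def2-TZVP in 168, the other one in none, and the call is too close in 23; the pairs counted for the class include this pair.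

If a pair is a new one of this class, take the difference at ωB97M-V/def2-TZVP to be its value at B3LYP-D3(BJ)/def2-SVP: within 0.5 kcal/mol of that value eight times out of ten; in 168 of the 191 ranked pairs the lower member stays the same; for a single reaction energy the median shift is 3.1 kcal/mol: at least twice a difference's 0.2 kcal/mol; the 0.5 kcal/mol reflects how the differences scatter, not how accurate either level is.

In this pair the difference changes by 0.3 kcal/mol, within the rule's 0.5 kcal/mol; the ranking is the same both times: the nitro member lies lower at B3LYP-D3(BJ)/def2-SVP and at ωB97M-V/def2-TZVP.

How often such an estimate holds was counted on some computed cases of the class; for further cases it may hold less often.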